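Let us start with what stands on the board. In `[H]/N=C(/N)[CH:7]([C-:1]=[NH2+:5])[NH:2]C` the carbon C7 carries four things: one hydrogen, the amidine group, the methylamino nitrogen N2, and the carbon C1. C1 is drawn with a negative formal charge and a double bond to N5, which bears two hydrogens and a positive formal charge. N2 has its methyl group, its own hydrogen and its link to C7. It is one atom away from C1.

Now the product, `[H]/N=C(N)\[CH:7]=[C:1](\[NH:2]C)[NH2:5]`. N2 sits on C1, with its methyl group and its hydrogen still in place. The bond N2-C1 forms and the bond N2-C7 breaks, so the methylamino group moves from one carbon to its neighbour. As drawn, C1-C7 rises to a double bond and C1-N5 drops to a single bond, and the two formal charges are gone. The amidine group on C7 keeps its atoms throughout.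

At the saddle point, N2, C7 and C1 form a three-membered ring of reacting atoms. C1-N5 lies outside this ring.

We have one set of structures for this step, the saddle point and the minima on either side of it, and we evaluate several levels on them. Before any energy we fix our convention: the level is B3LYP-D3(BJ)/def2-SVP in the gas phase and the energies are given in electronic energy, unless something else is named; a barrier is counted from the minimum at the reactant end of the path.

Two questions are open. How high is the barrier for this shift of N2 at the geometry's own level, and what do the other three levels make of it? For the migration of N2 the calculation finds that, with the saddle point and the minima on both sides kept as optimised at B3LYP-D3(BJ)/def2-SVP, the barrier in electronic energy above the minimum at the reactant end of the path in the gas phase comes to 38.5 kcal/mol at B3LYP-D3(BJ)/def2-SVP, 37.9 kcal/mol at B3LYP/def2-SVP, 40.5 kcal/mol at M06-2X/def2-TZVP and 42.2 kcal/mol at ωB97M-V/def2-TZVP.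

What does the step release? At the geometry's own level we obtain a -48.0 kcal/mol reaction energy in electronic energy between the minima at the two ends of the path at B3LYP-D3(BJ)/def2-SVP in the gas phase. The second level on our list gives a -48.4 kcal/mol reaction energy in electronic energy between the minima at the two ends of the path at B3LYP/def2-SVP//B3LYP-D3(BJ)/def2-SVP in the gas phase. Next comes a -45.4 kcal/mol reaction energy in electronic energy between the minima at the two ends of the path at M06-2X/def2-TZVP//B3LYP-D3(BJ)/def2-SVP in the gas phase. The fourth level yields a -43.3 kcal/mol reaction energy in electronic energy between the minima at the two ends of the path at ωB97M-V/def2-TZVP//B3LYP-D3(BJ)/def2-SVP in the gas phase.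

Now we set each barrier against that of the geometry's own level, in the same order. In electronic energy in the gas phase, the change from B3LYP-D3(BJ)/def2-SVP to B3LYP/def2-SVP//B3LYP-D3(BJ)/def2-SVP moves the barrier, counted from the minimum at the reactant end of the path, by 0.7 kcal/mol, which counts as about the same. In electronic energy in the gas phase, the change from B3LYP-D3(BJ)/def2-SVP to M06-2X/def2-TZVP//B3LYP-D3(BJ)/def2-SVP raises the barrier, counted from the minimum at the reactant end of the path, by 2.0 kcal/mol. In electronic energy in the gas phase, the change from B3LYP-D3(BJ)/def2-SVP to ωB97M-V/def2-TZVP//B3LYP-D3(BJ)/def2-SVP raises the barrier, counted from the minimum at the reactant end of the path, by 3.7 kcal/mol.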